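Start with what sits on the reacting atoms. In `Fc1ccc([N:8]=[N+:1]=[N-:9])cc1.COC[C:3]#[CH:5]>>COC[c:3]1[n:9][n:1][n:8](-c2ccc(F)cc2)[cH:5]1` the azide `[N-:9]=[N+:1]=[N:8]c1ccc(F)cc1` carries a fluorophenyl ring on N8, and N9 is its bare terminal nitrogen. The alkyne `[CH:5]#[C:3]COC` has a hydrogen on C5 and a methoxymethyl group on C3. N8-C5 and N9-C3 are the two bonds that form, and the product is the ring compound `COC[c:3]1[cH:5][n:8](-c2ccc(F)cc2)[n:1][n:9]1`. The second member keeps the same azide and swaps the alkyne for `[CH:5]#[C:3]C`, with a methyl group on C3 and the same hydrogen on C5. So the one change stands directly on C3, an atom that gains a new bond, and the ether oxygen sits one carbon away from that atom. The groups on N8 and C5 are the same in both members.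

The forecaster reasoned that the ether oxygen would pull electron density out of the alkyne and lower its vacant orbital. It thought that the occupied orbital of the azide would then interact better with that vacant orbital. The forecaster judged that the extra atoms would rotate out of the way at C3. The forecaster expected the methoxymethyl member to have the lower barrier, and it guessed a size for the gap.

The level is ωB97M-V/def2-TZVP//B3LYP-D3(BJ)/def2-SVP in the gas phase, the energies are given in electronic energy and a barrier is counted from the separated molecules, unless something else is named. On the two barriers, the blind forecast that the methoxymethyl member would have the lower barrier holds: the barrier in electronic energy above the separated molecules at ωB97M-V/def2-TZVP//B3LYP-D3(BJ)/def2-SVP in the gas phase for the methoxymethyl member, 18.7 kcal/mol, is lower than that for the methyl member, 20.9 kcal/mol. The blind forecast of 1.0 kcal/mol for the gap by which the methoxymethyl member would lie below the other, both barriers taken in electronic energy above the separated molecules at ωB97M-V/def2-TZVP//B3LYP-D3(BJ)/def2-SVP in the gas phase, came out 1.2 kcal/mol too small, which counts as a hit. Read from one member to the other, the barrier in electronic energy above the separated molecules at ωB97M-V/def2-TZVP//B3LYP-D3(BJ)/def2-SVP in the gas phase of the methoxymethyl member lies 2.2 kcal/mol below that of the methyl member.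

Now open up each transition state and take the bonds one at a time. By bond order is meant the Wiberg bond order in the IAO basis, at B3LYP-D3(BJ)/def2-SVP. The change stands on C3, so the bond to ask about is N9-C3, with N8-C5 set beside it at the other alkyne carbon. At the transition state of the methoxymethyl member, N9-C3 and N8-C5 are about equally far along. Turning to the methyl member, N9-C3 and N8-C5 are about equally far along at the transition state of the methyl member. Side by side, the two members are about the same in the mean share of their change in bond order that the two forming bonds have made, the share of its change in bond order that N8-C5 has made, the share of its change in bond order that N9-C3 has made and the synchronicity, all at the transition state. As for where on the path the saddle point lies, the transition state is early in both members.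

At the product end of the path, the reaction energy in electronic energy between the separate, relaxed molecules of the two sides at ωB97M-V/def2-TZVP//B3LYP-D3(BJ)/def2-SVP in the gas phase for the methyl member, -71.1 kcal/mol, is higher than that for the methoxymethyl member, -73.3 kcal/mol. One more pair of barriers remains: the barrier in electronic energy above the separated molecules at B3LYP-D3(BJ)/def2-SVP in the gas phase for the methyl member, 15.2 kcal/mol, is higher than that for the methoxymethyl member, 12.9 kcal/mol.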